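Question: for the ring closure between `C[N-][N+]#CC(F)(F)F` and `C=CC(=O)C(F)(F)F`, what is meant by the barrier, and how does its value depend on the kind of energy quoted?

Answer. In `C[N-:8][N+:3]#[C:6]C(F)(F)F` the carbon C6 carries a trifluoromethyl group and is triply bonded to the positively charged N3, while the negatively charged N8 carries a methyl group. In `O=C(C(F)(F)F)[CH:5]=[CH2:9]` the atom C5 sits next to a ketone carbonyl that bears a second trifluoromethyl group, and C9 is an unsubstituted methylene end. Two bonds form: C6-C9 closes and N8-C5 closes. The product `CN1N=C(C(F)(F)F)C[C@@H]1C(=O)C(F)(F)F` is a ring of five members, with the trifluoroacetyl group on the carbon next to the methylated nitrogen. At the saddle point the reacting atoms form a ring of five atoms, and the ketone carbonyl is s-trans to the reacting double bond beside it. How high does this one saddle point lie, and which of its possible numbers is being quoted?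

A convention comes before any value: unless something else is named, an energy here is an electronic energy at ωB97M-V/def2-TZVP on geometries from B3LYP-D3(BJ)/def2-SVP in the gas phase, and a barrier is counted from the separated molecules. On that footing the calculation finds a barrier of 0.2 kcal/mol in electronic energy above the separated molecules at ωB97M-V/def2-TZVP//B3LYP-D3(BJ)/def2-SVP in the gas phase.

Zero-point energy is the vibrational energy that a molecule keeps even in its lowest quantum state. With it included, the same saddle point stands at a barrier of 1.3 kcal/mol in electronic energy with zero-point energy above the separated molecules at ωB97M-V/def2-TZVP//B3LYP-D3(BJ)/def2-SVP in the gas phase. For the thermal step that comes next, going from electronic energy to enthalpy at B3LYP-D3(BJ)/def2-SVP in the gas phase moves the barrier, counted from the separated molecules, by 0.6 kcal/mol, which counts as about the same. The result is a barrier of 0.8 kcal/mol in enthalpy above the separated molecules at ωB97M-V/def2-TZVP//B3LYP-D3(BJ)/def2-SVP in the gas phase.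

What does the passage to free energy do? Here going from electronic energy to free energy (harmonic, 1 atm) at B3LYP-D3(BJ)/def2-SVP in the gas phase raises the barrier, counted from the separated molecules, by 14.9 kcal/mol. The computed value is then a barrier of 15.1 kcal/mol in free energy (harmonic, 1 atm) above the separated molecules at ωB97M-V/def2-TZVP//B3LYP-D3(BJ)/def2-SVP in the gas phase. Treating the low modes differently leads to a barrier of 15.7 kcal/mol in free energy (low modes after Grimme, 1 atm) above the separated molecules at ωB97M-V/def2-TZVP//B3LYP-D3(BJ)/def2-SVP in the gas phase. What remains is the standard state, and with it changed the answer to quote is a barrier of 13.8 kcal/mol in free energy (low modes after Grimme, 1 M) above the separated molecules at ωB97M-V/def2-TZVP//B3LYP-D3(BJ)/def2-SVP in the gas phase.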